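`CC(=O)OC[C:1]#[N+:4][N-:2]/[C:8](C)=[N:7]/C1CC1`

At the reactant end of the path the molecule is an open chain, and C1 and N7 share no bond: `CC(=O)OC[C:1]#[N+:4][N-:2]/[C:8](C)=[N:7]/C1CC1>>CC(=O)OC[c:1]1[n:4][n:2][c:8](C)[n:7]1C1CC1`. As drawn, from left to right, this step is a ring closure of an N-imidoyl nitrile imine to a 4H-1,2,4-triazole.

On the left, C1 carries a methylene group with the acetate ester on it and is triply bonded to N4. N4 bears the formal positive charge, and its neighbour N2 bears the formal negative charge. N2 is singly bonded to C8, which carries a methyl group and is doubly bonded to N7. N7 carries the cyclopropyl group, so the two ends of the reacting chain are C1 and N7.

On the right stands a molecule with no formal charges and a five-membered ring that holds three nitrogen atoms. Its ring atoms, in order, are C1, N4, N2, C8 and N7. The methylene group with its ester stands on C1, the methyl group on C8 and the cyclopropyl group on N7. The bond that forms is C1-N7, and no bond breaks. In a drawing of the ring with localised double bonds, N2-C8 rises to a double bond and C8-N7 drops to a single bond, while C1-N4 goes from triple to double. The drawing gives no energies and no place on the path for any of this.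

The account of the path rests on two conventions. Unless something else is named, an energy here is an electronic energy at B3LYP-D3(BJ)/def2-SVP in the gas phase and a barrier is counted from the minimum at the reactant end of the path. The bond orders are of Wiberg's kind, in the IAO basis and the charges are IAO charges.

Where does the transition state lie? 17% of the stretch of the path in which the bonds change lies before the transition state. The bond to look at is C1-N7, between the two ends of the chain. Once 17% of the stretch of the path in which the bonds change lies behind, the electronic energy at B3LYP-D3(BJ)/def2-SVP in the gas phase has come to 4.5 kcal/mol above the minimum at the reactant end of the path; C1-N7 measures 2.47 Å (bond order 0.19).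

How high is the barrier on this path? In the calculation the climb comes out as a 4.5 kcal/mol barrier at B3LYP-D3(BJ)/def2-SVP in the gas phase, in electronic energy, above the minimum at the reactant end of the path. Beside it stands a 3.2 kcal/mol barrier at ωB97M-V/def2-TZVP//B3LYP-D3(BJ)/def2-SVP in the gas phase, in electronic energy, above the minimum at the reactant end of the path.

How far has the forming bond come at the transition state? At the transition state the forming bond stands at 12% of its change in bond order; under 40% counts as early and over 60% as late, so it is early; the per cent of the stretch measures something else, the place on the way. Along the path the bonds change in one stage.

Where along the stretch does C1-N7 pass the middle of its change? C1-N7 reaches half of its change at 58% of the stretch of the path in which the bonds change.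

What has become of C1-N7 at the next point worth reading? Once 76% of the stretch of the path in which the bonds change lies behind, the electronic energy at B3LYP-D3(BJ)/def2-SVP in the gas phase has come to 15.9 kcal/mol below the minimum at the reactant end of the path; C1-N7 measures 1.76 Å (bond order 0.86). The point at 76% of that stretch is not the path's end: its energy stands 40.4 kcal/mol above the minimum at the product end of the path. The calculation gives a reaction energy of -56.3 kcal/mol at B3LYP-D3(BJ)/def2-SVP in the gas phase, in electronic energy, between the minima at the two ends of the path. With the geometries unchanged, a better level, ωB97M-V/def2-TZVP, gives this step a reaction energy of -65.7 kcal/mol.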